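Can you walk me through this diazo ketone and tell me how high its barrier is?

Gladly, and we begin with the drawing, because a lot can be read from it: `O=[C:7]([CH:4]=[N+:6]=[N-:1])[CH2:9]CF>>[N:1]#[N:6].O=[C:7]=[CH:4][CH2:9]CF`. Look at the groups around the labelled atoms. C4 carries one hydrogen and the diazo group, with N6 bonded to C4 and N1 at the end of the chain. N6 bears a formal plus charge and N1 a formal minus charge. Next to C4 stands C7, the carbonyl carbon, bonded to oxygen, to C4 and to C9. C9 is a methylene group, and beyond it lies a second methylene group that bears the fluorine. So the carbon skeleton runs C4, C7, C9, with the carbonyl carbon in the middle.

Now compare this with the right-hand side. N6 and N1 leave as dinitrogen, so C4-N6 breaks and N6-N1 becomes a triple bond. The other product is a ketene, and in it C7 has double bonds to oxygen and to C4. These leave C7 no bond for C9, so C9-C7 breaks. C9 now stands on C4, so C9-C4 forms and the fluoroethyl chain has migrated from one carbon to its neighbour. C7-C4, drawn single on the left, rises to a double bond. The carbonyl carbon now sits at the end of the skeleton, and C4 sits in the middle, still with its hydrogen. Two bonds break, one forms, and the formal charges are gone from the products. All of these changes belong to one reaction step, with one saddle point between the minima on either side.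

How high is that saddle point?

Each number in a solvent rests on single points at the gas-phase geometries, in electronic energy at B3LYP-D3(BJ)/def2-SVP, and is set against the gas phase; the barrier is counted from the minimum at the reactant end of the path; up to 0.5 kcal/mol counts as about the same. The calculation finds a barrier of 44.0 kcal/mol in the gas phase.

The conductor-like model raises the barrier by 0.1 kcal/mol in acetonitrile and leaves it unchanged to the tenth of a kcal/mol in toluene: both count as about the same as in the gas phase. The carbon that bears the fluorine carries no label, and no bond at it changes. SMD raises the barrier by 0.7 kcal/mol in acetonitrile and raises it by 1.0 kcal/mol in toluene. The carbonyl oxygen carries no label either, and it is drawn with a double bond to C7 on both sides. The two continuum models part most for toluene: SMD gives a barrier 1.0 kcal/mol higher than the conductor-like model.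

The charges are IAO charges. The labelled atoms are N1 and N6 of the diazo group, its carbon C4, the carbonyl carbon C7 and the methylene carbon C9, and at them C4-N6 and C9-C7 break, C9-C4 forms, C7-C4 rises to a double bond and N6-N1 becomes a triple bond. Signs aside, the labelled atoms bear 0.33 e less charge at the transition state than at the reactant end of the path. In every 100 steps computed alike whose labelled atoms bear over 0.10 e less charge, signs aside, at the transition state, acetonitrile in the conductor-like model lowers the barrier in 31, raises it in 33 and leaves it about the same in 36: this step belongs to the 36 with about the same barrier; in SMD acetonitrile raises this step's barrier. With the geometries unchanged, a better level, ωB97M-V/def2-TZVP, gives this step a gas-phase barrier of 33.6 kcal/mol.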